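What could the forecaster see, and what not? It saw the structures and the bonds that change, and it saw no number of the calculation. The reaction as drawn is `C1CC[C@H](N)[C@@H](C1)N([C:6](=[O:2])[O:8][C:9]([CH3:4])(C)C)c1cnc(c(/C=C/c2ccccc2)c1)C(=O)N>>C[C:9](C)=[CH2:4].C(/c1ccccc1)=C\c1cc(cnc1C(N)=O)N([C@@H]1CCCC[C@@H]1N)[C:6]([OH:2])=[O:8]`. In kind, the step is a loss of isobutene from a tert-butyl carbamate.

In the reactant O8 links C9 of the tert-butyl group to the carbonyl carbon C6. C6 also carries O2 and a nitrogen, and that nitrogen bears a pyridine ring and a cyclohexane ring with an amino group. H4 sits on C4, a methyl carbon on C9. O2-H4 forms, while C9-O8 and C4-H4 break. C6-O2 turns into a single bond, O8-C6 becomes double and C9-C4 turns into a double bond.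

What has to be known about this step? Three things: how high its barrier is, how long C9-O8 is at the saddle point, and where H4 stands there.

From the structures the forecaster expected a strongly polar transition state. The forecaster reasoned that the stretching of C9-O8 would outrun the proton transfer. The forecaster pictured a tertiary carbocation paired with a carbamate anion, and it thought O2 would pluck H4 from an acidified methyl group. The forecaster expected the tertiary centre at C9 to stabilise this charge separation. The forecaster judged that the net effect of the nitrogen and the pyridine ring would be small. The forecaster argued that nothing in the gas phase would support the ion pair, so the barrier should feel that lack. It expected C9-O8 to be very elongated at the saddle point. It expected H4 to be shared about equally between C4 and O2.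

How high is the barrier, then? Both geometries and energies were produced by a neural network potential named OrbMol v2. The potential imitates ωB97M-V in def2-TZVPD. A small network taught on like steps at the potential's target DFT level adjusted the electronic energies and left the geometries unchanged. Barriers count from the reactant-side minimum, as gas-phase electronic energy. The step costs a barrier of 42.8 kcal/mol. The blind forecast of 40.0 kcal/mol for the barrier proved 2.8 kcal/mol too low. And what of the balance of the step as a whole? For that the computation shows an energy of reaction of 12.8 kcal/mol from start to end of the path, where the products stay together as one complex. The barrier comes from one starting conformer.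

Where does H4 stand? The reactant has a C4-H4 separation of 1.09 Å at the path's start. Opposite that stand C4-H4 measuring 1.27 Å in the transition state and O2-H4 measuring 1.36 Å at the saddle point. The forecast of 1.32 Å for O2-H4 ended up 0.04 Å too short. On the other side of the step stands O2-H4 measuring 0.98 Å at the product end.

What remains of these bonds when bonding is counted and distance is left aside? Wiberg bond orders come from GFN2-xTB. Here the two bonds to H4 are C4-H4 with a bond order of 0.52 at the transition state and O2-H4 with a bond order of 0.31. H4 thus stands more on the side of C4 than the forecast of about equal sharing had it. And the bonds at C6, and C9-C4? The optimised structure shows C6-O2 with a bond order of 1.33, O8-C6 with a bond order of 1.41 and C9-C4 with a bond order of 1.36.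

One question is open: what of the carbon-oxygen bond that breaks? It appears as C9-O8 with a bond order of 0.23. In length, the computation shows C9-O8 of length 1.46 Å at the reactant end and C9-O8 measuring 2.13 Å in the transition structure. The guess of 2.40 Å for C9-O8 was 0.27 Å too long. Zero-point energy is left out of the electronic energies, and a hydrogen moves in this step.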